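`Br[C:3]#[N+:1][O-:8].CO/[CH:5]=[CH:6]/C=O`

Two bonds have to be made in this step: C3-C6 forms, between the bromine-bearing carbon of one partner and the formyl-bearing carbon of the other, and O8-C5 forms, between the oxygen of that same partner and the methoxy-bearing carbon of the other. No bond breaks outright as drawn. C3-N1 drops to a double bond from the triple bond of the reactant, and C6-C5 drops to a single bond from the double bond of the reactant. The whole change is written `Br[C:3]#[N+:1][O-:8].CO/[CH:5]=[CH:6]/C=O>>CO[C@H:5]1[O:8][N:1]=[C:3](Br)[C@@H:6]1C=O`.

One partner is `Br[C:3]#[N+:1][O-:8]`, a nitrile oxide. Its three heavy atoms of the reacting unit run C3, N1, O8; C3 carries the bromine atom, N1 bears the formal positive charge and O8 the formal negative charge. The other partner is `CO/[CH:5]=[CH:6]/C=O`, an enal whose two alkene carbons are C5 and C6. Each of these carries one hydrogen. C5 bears the methoxy group, attached through its oxygen, and C6 bears the formyl group; the two groups are drawn trans across the double bond.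

The product is `CO[C@H:5]1[O:8][N:1]=[C:3](Br)[C@@H:6]1C=O`, an isoxazoline. Its ring has five atoms, which run O8, N1, C3, C6, C5 and back to O8. Every substituent stays on the atom that carried it in the reactants: the bromine atom on C3, the formyl group on C6, the methoxy group on C5. C5 now has two oxygen neighbours, the ring atom O8 and the methoxy oxygen. N1 carries no substituent, and C3 carries no hydrogen. C5 and C6 each keep their one hydrogen, and both are drawn as stereocentres in the ring.

For this reaction's class there is a card, counted over 40 reactions that we computed ourselves; as drawn, each is a 1,3-dipolar cycloaddition of a nitrile oxide to an alkene, and each has a path that joins its two ends; all of them pair a nitrile oxide with an (E)-1,2-disubstituted alkene, come from parent structures in which the group on the nitrile oxide's carbon and the (E) group on the beta carbon of the enal are varied, and have 9 to 11 non-hydrogen atoms in all. Energies are electronic energies at ωB97M-V/def2-TZVP//B3LYP-D3(BJ)/def2-SVP in the gas phase; a barrier counts from the separated molecules. The card's barriers have a median of 11.9 kcal/mol; eight of ten lie between 8.7 kcal/mol and 16.8 kcal/mol. How far such an estimate carries, the members show: left out in turn and given the median of the others, they are missed by 2.6 kcal/mol on the mean; for 45% of them the estimate lies within two kcal/mol. For this reaction the estimate, the median of the other members, is 11.9 kcal/mol. Its calculated barrier is 11.1 kcal/mol. That lies inside the span of the card's middle eight tenths. The estimate came out 0.8 kcal/mol too high, a miss smaller than the card's mean error of 2.6 kcal/mol. At the saddle point, C3-C6: between 2.07 Å and 2.26 Å in eight of ten of the card's reactions, 2.17 Å by the card's estimate, 2.27 Å in the calculation; O8-C5: between 2.21 Å and 2.47 Å in eight of ten of the card's reactions, 2.35 Å by the card's estimate, 2.39 Å in the calculation. As judged by how far its bonds have changed, the saddle point is early.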